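`[BH3-:1][NH3+:7].COC[C:3](COC)=[O:5]`

Step notes, groups first: C3 is a carbonyl carbon with a methoxymethyl group on each side, and its partner has three hydrogens on boron B1 and three on nitrogen N7, as drawn in `[BH3-:1][NH3+:7].COC[C:3](COC)=[O:5]>>[BH2:1][NH2:7].COC[CH:3](COC)[OH:5]`.

The step drawn here, read from left to right, is a transfer of two hydrogens from an amine borane to a carbonyl group.

On the left stand two molecules. `[BH3-:1][NH3+:7]` is the amine borane, with a formal minus charge on B1 and a formal plus charge on N7. `COC[C:3](=[O:5])COC` is a ketone, with no hydrogen on its oxygen O5 and none on its carbon C3. Each methoxymethyl group joins C3 through a methylene carbon, with the ether oxygen on that methylene carbon. On the right stand two molecules again. `[BH2:1][NH2:7]` has two hydrogens on B1 and two on N7, and neither atom carries a formal charge. `COC[CH:3]([OH:5])COC` is a secondary alcohol. New on the product side are H1-C3 and H7-O5. Gone are B1-H1 and H7-N7. C3-O5 drops to a single bond. The two methoxymethyl groups are identical, so C3 is no stereocentre in the alcohol.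

Everything here is at B3LYP-D3(BJ)/def2-SVP in the gas phase, the geometries and harmonic frequencies too; the two reaction energies told here are taken between the separate, relaxed molecules of the two sides, as the product side's energy less the reactant side's; the class is one in which two molecules become two others; 298.15 K, every species an ideal gas at 1 atm. A correction of +2.7 kcal/mol leads from this step's reaction energy of -24.4 kcal/mol in electronic energy to -21.7 kcal/mol in free energy. By itself the entropy term is +1.0 kcal/mol: no molecule is gained or lost, so little free motion is traded for vibration or back; the remaining +1.7 kcal/mol of the correction comes from zero-point energy and thermal enthalpy. Over all 2,071 computed steps in which two molecules become two others, whatever their class, none larger than 23 non-hydrogen atoms, around a median of +1.9 kcal/mol, four in five of the corrections lie from +0.1 kcal/mol to +3.7 kcal/mol; where no class is known, add 1.9 kcal/mol to the electronic reaction energy and keep a margin of 1.8 kcal/mol. A step run backwards has the opposite correction, though, so that estimate holds only for steps like those counted. Among 296 counted steps of this class the median correction is +2.2 kcal/mol; +1.1 kcal/mol to +2.9 kcal/mol holds four in five; this step lies inside that range. The reaction energy in free energy of a further step of this class is estimated by its electronic reaction energy plus 2.2 kcal/mol, the margin being 1.1 kcal/mol, that range's farthest reach from its median; the margins told here describe the correction's spread, not the reaction energy's accuracy. For this step the count of molecules alone leads to -22.5 kcal/mol, the calculation to -21.7 kcal/mol: a gap of 0.8 kcal/mol, inside the count's margin of 1.8 kcal/mol. By the class's rule the estimate is -24.4 kcal/mol plus 2.2 kcal/mol, or -22.2 kcal/mol: a gap of 0.5 kcal/mol to the computed -21.7 kcal/mol, inside that rule's margin of 1.1 kcal/mol; here the class's rule comes nearer.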